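`Fc1cccc([C:4]#[N+:7][O-:8])c1.CO[C:3]#[CH:2]>>CO[c:3]1[c:4](-c2cccc(F)c2)[n:7][o:8][cH:2]1`

`CC(C)[C:4]#[N+:7][O-:8].CO[C:3]#[CH:2]>>CO[c:3]1[c:4](C(C)C)[n:7][o:8][cH:2]1`

Read from left to right, both reactions drawn here are of one class: each is a 1,3-dipolar cycloaddition of a nitrile oxide to an alkyne.

The alkyne is the same in both reactions: a short molecule with a carbon-carbon triple bond, C3-C2, carrying a methoxy group on C3 and a plain hydrogen on C2. The reacting end of the other partner is also the same, a three-atom chain of C4, N7 and O8, drawn with a triple bond from C4 to N7, a positive charge on N7 and a negative charge on O8. Two new bonds form in each reaction, C4-C3 and O8-C2, and no bond breaks as drawn. The chain and the alkyne close up into a five-membered ring of O8, N7, C4, C3 and C2. The one group that changes stands directly on C4, an atom that gains a bond. In the 3-fluorophenyl member it is a benzene ring joined to C4 through one ring carbon, with the fluorine in the meta position to that carbon. In the isopropyl member it is a branched three-carbon group joined to C4 through its central carbon. Each product is an isoxazole with the methoxy group on C3, hydrogen on C2 and the member's own group on C4.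

At 1.0 kcal/mol or less a gap counts as too close to call; the two barriers have the same kind of zero: the separated molecules; every barrier below is computed at B3LYP-D3(BJ)/def2-SVP in the gas phase; each structure is optimised at B3LYP-D3(BJ)/def2-SVP, and the harmonic frequencies are computed on it at the same level; a zero-point-corrected energy holds the electronic energy and the zero-point energy of the harmonic vibrations.

In electronic energy the calculation gives 11.1 kcal/mol for the 3-fluorophenyl member and 9.8 kcal/mol for the isopropyl member, a gap of 1.3 kcal/mol with the isopropyl member as the lower.

For the 3-fluorophenyl member the barrier in the zero-point-corrected energy is 11.7 kcal/mol, for the isopropyl member it is 10.4 kcal/mol: the isopropyl member has the lower barrier, by 1.3 kcal/mol.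

The change from electronic energy to the zero-point-corrected energy moves the 3-fluorophenyl member's barrier by +0.6 kcal/mol and the isopropyl member's by +0.6 kcal/mol; the gap, the isopropyl member's barrier less the 3-fluorophenyl member's, stays at -1.3 kcal/mol: unchanged to the tenth.

Among 101 counted pairs that 82 reactions of the class form, barriers move by 0.6 kcal/mol in the median, gaps by 0.2 kcal/mol, each taken without its sign; in eight of ten pairs the gap moves by 0.4 kcal/mol at most; the order that is called in electronic energy, in 51 pairs, stands in the zero-point-corrected energy in 49, is turned round in none and is too close to call in 2; this pair is among those counted.

Should a further pair of this class come up, the gap in electronic energy carries over to the zero-point-corrected energy as it is, within 0.4 kcal/mol in eight cases of ten; a barrier by itself moves by 0.6 kcal/mol in the median, at least twice as far as a gap (0.2 kcal/mol); none of these numbers says how accurate the harmonic treatment is.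

For this pair the gap's move is 0.0 kcal/mol: within the 0.4 kcal/mol that covers eight cases of ten; the pair's order holds: the isopropyl member has the lower barrier in electronic energy and in the zero-point-corrected energy.

How often such an estimate holds was counted on some computed cases of the class; for further cases it may hold less often.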